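Look at what sits on the reacting atoms in this step; you can read it all from the drawing: `C[N:6]=[N+:2]=[N-:1].c1cc(C[C:7]#[CH:8])co1>>C[n:6]1[n:2][n:1][cH:8][c:7]1Cc1ccoc1`. As drawn, from left to right, this step is a 1,3-dipolar cycloaddition of an azide to an alkyne. On the left you have two molecules. The azide is a chain of three nitrogens: N6 carries a methyl group, N2 in the middle carries the formal plus charge, and N1 at the end carries the formal minus charge. What about the alkyne? C8 is its terminal carbon and carries one hydrogen. C7 carries a methylene group, and that methylene links it to a furan ring, at a ring carbon that is not bonded to the oxygen. On the right you have one molecule, a triazole whose five ring atoms are N6, N2, N1, C8 and C7. Which bonds are new? Two bonds form: N6-C7 and N1-C8. Which are gone? None breaks. C7-C8, a triple bond in the alkyne, is a ring bond in the product, as are N6-N2 and N2-N1, both drawn as double bonds in the azide. Where do the two groups end up? The methyl group on N6 and the methylene group on C7 stand on neighbouring ring atoms. Only the level of the energy changes: the geometries are those of B3LYP-D3(BJ)/def2-SVP; the comparison is of electronic energies in the gas phase; each reaction energy is taken between the separate, relaxed molecules of the two sides. From B3LYP/def2-SVP to B3LYP-D3(BJ)/def2-SVP this step's reaction energy goes from -69.9 kcal/mol to -76.7 kcal/mol: the reaction energy shifts by -6.8 kcal/mol. In this class, with 427 steps counted, the same change of level shifts the reaction energy by -6.7 kcal/mol in the median, by -8.2 kcal/mol to -5.3 kcal/mol in eight of ten; this step is among those counted and lies inside that span. As to a further step of the class, the class's rule gives its reaction energy at B3LYP-D3(BJ)/def2-SVP as the one at B3LYP/def2-SVP less 6.7 kcal/mol, usually to within 1.5 kcal/mol (how far the span above reaches from its median); it is the shift's spread that the margin measures: how near either level comes to the true value is another matter. On this step: -69.9 kcal/mol less 6.7 kcal/mol gives -76.6 kcal/mol; at B3LYP-D3(BJ)/def2-SVP the calculation gives -76.7 kcal/mol; the difference, 0.1 kcal/mol, is inside the margin.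

How often such an estimate holds was counted on some computed cases of the class; for further cases it may hold less often.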